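How far along its path does the saddle point of this step lie, and where does that place stand among the steps of its class?

At the reactant end of the path every bond is still as drawn on the left of this reaction: `CC(=O)/[CH:6]=[N+:1](/C)[O-:9].C[C:7]#[C:2]C(F)(F)F>>CC(=O)[C@@H:6]1[N:1](C)[O:9][C:7](C)=[C:2]1C(F)(F)F`. The step drawn here, read from left to right, is a 1,3-dipolar cycloaddition of a nitrone to an alkyne.

The left side holds two separate molecules. The reacting end of the nitrone is a chain of three atoms, C6, N1 and O9. C6 is joined to N1 by a double bond, and O9 is joined to N1 by a single bond. N1 carries the formal positive charge and O9 the formal negative charge. In the alkyne, C7 and C2 are joined by a triple bond.

Each reacting atom has its own neighbours. C6 bears one hydrogen and an acetyl group, whose carbonyl carbon is bonded directly to C6. N1 bears a methyl group. C7 bears a methyl group. C2 bears a trifluoromethyl group, with its three fluorines on the carbon next to C2. Neither alkyne carbon bears a hydrogen.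

Reading across to the right side, two bonds form. C6-C2 is a new bond, and it joins the carbon with the acetyl group to the carbon with the trifluoromethyl group. O9-C7 is a new bond, and it joins the oxygen to the carbon with the methyl group. C6-N1 drops to a single bond. C2-C7 is a triple bond on the left and a double bond on the right. N1-O9 is drawn as a single bond on both sides. Every bond of the left side is still present on the right, and the two formal charges are gone.

The product is one molecule in which C6, N1, O9, C7 and C2 are joined in a ring, closed by the two new bonds. C6 now holds four different neighbours: the hydrogen, the acetyl group, N1 and C2. It is a stereocentre as drawn. N1 keeps its methyl group and is neutral. C7 keeps its methyl group, C2 keeps its trifluoromethyl group, and these two carbons make up the double bond of the ring.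

Between the two ends lies the saddle point, where the reacting atoms form a ring of five atoms and the carbonyl of the acetyl group is turned s-trans to the C6-N1 bond. What remains to be answered is how far C6-C2 and O9-C7 have come there.

How far a bond has come means the share that it has made of its change in Wiberg bond order between the path's two ends; energies are electronic, at B3LYP-D3(BJ)/def2-SVP, in the gas phase, counted from the complex of the two partners. 15.2 kcal/mol is the barrier, -42.9 kcal/mol the reaction energy. At the saddle point C6-C2 measures 2.23 Å (bond order 0.30) and O9-C7 measures 2.09 Å (bond order 0.32). The 223 steps of its class, computed alike, have a median of 31% for how far the two forming bonds have come at the saddle point, and eight of ten lie between 28% and 33%; here it is 29% on the mean: this step lies at the lower edge of that span, within a point of its end. Up to a reaction energy of -43.3 kcal/mol, their median, these steps make up the more downhill half, with saddle points at a median of 29%; the other half at 32%: in this class the bonds have come less far at the saddle points of the more downhill steps; this step is of the less downhill half. Three classes, computed alike and ordered by their median reaction energies, each with that median and, behind it, the median of how far the bonds have come at its saddle points: this step's own class, 223 steps: -43.3 kcal/mol, 31%; 68 steps of the kind a [2+2] cycloaddition of two ketenes to a cyclobutane-1,3-dione: -27.8 kcal/mol, 39%; 382 steps of the kind an azide-tetrazole ring closure: +0.9 kcal/mol, 36%. A next step of this step's class has 3 points to allow for around the class's median: eight of ten or more of its steps keep within that; less far the more downhill that next step is. At the more reliable ωB97M-V/def2-TZVP the median reaction energy for the azide-tetrazole ring closure would be about -5 kcal/mol in place of +0.9 kcal/mol, so over half of the steps counted for it are downhill, not uphill.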